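In `C[CH:8]=[O:4].N[C:9](N)=[CH2:2]>>C[CH:8]1[O:4][CH2:2][C:9]1(N)N` two bonds have to be made, C8-C9 and O4-C2, while C9-C2 and C8-O4 each drop to a single bond. Sorted by what happens to the bonds, this step stands with steps that start from two molecules, from a public data set, recomputed alike, in which likewise a carbon-carbon bond forms, a carbon-oxygen bond forms, a carbon-carbon double bond becomes a single bond and a carbon-oxygen double bond becomes a single bond. The sorting looks at the changing bonds and at which of them share an atom, at nothing beyond in the molecules; the members hold up to 10 non-hydrogen atoms. The carbonyl partner is acetaldehyde, `C[CH:8]=[O:4]`: C8 carries a methyl group and one hydrogen beside its double bond to O4, and O4 has no other neighbour. The other molecule, `N[C:9](N)=[CH2:2]`, is an ethene with both amino groups on one carbon: C9 carries the two amino groups, and C2 is a methylene end with two hydrogens. The new bonds pair the two double bonds crosswise, joining the carbonyl carbon to the diamino carbon and the carbonyl oxygen to the methylene end. Each of the four reacting atoms belongs to one of these two double bonds, and at the saddle point they form a ring of four atoms. The product, `C[CH:8]1[O:4][CH2:2][C:9]1(N)N`, is one molecule with a new four-membered ring, an oxetane, in which O4 is an ether oxygen between C8 and C2. In that ring C8 bears the methyl group and a hydrogen, C9 bears both amino groups and no hydrogen, and C2 is the ring methylene. Barriers from the separated molecules, in electronic energy, in the gas phase, on geometries optimised at B3LYP-D3(BJ)/def2-SVP. At B3LYP-D3(BJ)/def2-SVP this step's barrier is 71.9 kcal/mol, at ωB97M-V/def2-TZVP 72.3 kcal/mol: a move by +0.4 kcal/mol. That move has a median of +1.0 kcal/mol in its class (193 steps computed alike) and runs from -0.5 kcal/mol to +3.1 kcal/mol in eight of ten: this step lies inside that span. The class's median move, +1.0 kcal/mol, is smaller than the allowance, so it is the allowance that counts; for a next step of this class computed alike, add the class's median to its barrier at B3LYP-D3(BJ)/def2-SVP and allow 2.1 kcal/mol either way for the barrier at ωB97M-V/def2-TZVP: the sum lay that near in eight of ten or more of the steps counted. If nothing is added, this step's barrier at B3LYP-D3(BJ)/def2-SVP is 0.4 kcal/mol off the one at ωB97M-V/def2-TZVP; once the median is added the distance is 0.6 kcal/mol (the sum: 72.9 kcal/mol): within the allowance; for this one step adding the median widens the miss. This step is itself among the 193 steps counted.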